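The forecaster could see the two drawn reactants, the drawn product, the list of bonds that change, and the level and medium of the question; no computed energy, length or bond order lay before it. The drawn structures say this much. The reactants are `[CH2:2]=[C:6](C)/[CH:1]=[CH:8]/C` and `[CH2:7]=[CH:9]C=O`, and the product is `C[C:6]1=[CH:1][C@H:8](C)[CH2:7][C@@H:9](C=O)[CH2:2]1`, a ring of six carbon atoms. In the naming used below, partner A is `[CH2:2]=[C:6](C)/[CH:1]=[CH:8]/C`, which bears C1, C2, C6 and C8, and partner B is `[CH2:7]=[CH:9]C=O`, which bears C7 and C9. C2-C9 forms and C8-C7 forms. C6-C1 rises to a double bond. C2-C6 drops to a single bond, C1-C8 drops to a single bond, and C9-C7 drops to a single bond. C6 carries a methyl group and C8 carries another, C2 is a bare methylene end, C9 carries the aldehyde group, and C7 is the other methylene end. The reacting atoms form a ring of six atoms at the transition state, and the path asked about is the exo one with the aldehyde's carbonyl group s-cis to the C9-C7 double bond.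

The forecaster reasoned that the aldehyde group on C9 pulls electron density away, so that C7 would be the end that the four-carbon unit attacks by preference. It reasoned, probably mistakenly, that the methyl groups push density toward C8, so that C8 would be the natural partner of C7; in the usual picture both methyl groups push density toward C2. The forecaster judged that the place of the aldehyde group relative to the two methyl groups would be a poorer pairing of charges. The forecaster thought that the exo approach would forfeit some stabilisation, and that the approach of C7 to the methyl-bearing C8 would add some cost. A barrier on the upper side for this type of reaction was therefore expected. For the geometry, the forecaster expected the bond to C7 to be the shorter of the two new bonds and C2-C9 to be the longer. The forecaster assumed that the polarisation would be limited, so that the two lengths should not lie wide apart. Both lengths were expected to stand well away from the final bond length, with the ring only partly puckered, and the forecaster concluded that the transition state would be central.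

The geometry of the saddle point comes first. The optimised structure has C2-C9 measuring 2.45 Å at the transition state. The forecast of 2.34 Å for C2-C9 was 0.11 Å too short, which counts as a hit. The second new bond appears as C8-C7 measuring 2.08 Å. For this contact, the forecast of 2.17 Å for C8-C7 was 0.09 Å too long, which counts as a hit. The two lengths nevertheless lie wider apart than the forecaster expected. Both bonds end alike, with C2-C9 measuring 1.55 Å at the product end of the path and C8-C7 measuring 1.55 Å. The vibration that carries the system over the saddle point has a single imaginary frequency of 437i cm-1, and in it C8-C7 makes up 62% of the stretching of the two forming bonds in the imaginary mode.

The next question is how high the saddle point lies. As a convention, what follows is electronic energy at ωB97M-V/def2-TZVP on geometries from B3LYP-D3(BJ)/def2-SVP in the gas phase wherever nothing else is named, with each barrier counted from the separated molecules. On the geometry level itself the calculation finds a barrier in electronic energy above the separated molecules at B3LYP-D3(BJ)/def2-SVP in the gas phase that comes to 11.7 kcal/mol. That level also splits the climb into parts: reaching the saddle point takes 19.6 kcal/mol of electronic energy to distort partner A into its transition-state shape at B3LYP-D3(BJ)/def2-SVP in the gas phase. The other molecule needs 10.7 kcal/mol of electronic energy to distort partner B into its transition-state shape at B3LYP-D3(BJ)/def2-SVP in the gas phase. Against both stands an electronic interaction energy of -18.7 kcal/mol between the two distorted partners at the transition state at B3LYP-D3(BJ)/def2-SVP in the gas phase. The product side is reached with a reaction energy of -44.5 kcal/mol in electronic energy between the separate, relaxed molecules of the two sides at ωB97M-V/def2-TZVP//B3LYP-D3(BJ)/def2-SVP in the gas phase. The refined energy yields a barrier in electronic energy above the separated molecules at ωB97M-V/def2-TZVP//B3LYP-D3(BJ)/def2-SVP in the gas phase that comes to 18.7 kcal/mol. The blind forecast of 22.0 kcal/mol for the barrier in electronic energy above the separated molecules at ωB97M-V/def2-TZVP//B3LYP-D3(BJ)/def2-SVP in the gas phase was 3.3 kcal/mol too high.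

What remains is how far the bonding has moved at the saddle point. Here bond orders are Wiberg bond orders in the IAO basis and charges are IAO charges, at B3LYP-D3(BJ)/def2-SVP. Among the new bonds, C2-C9 has covered 27% of the way to its product bond order at the transition state, and C8-C7 has covered 45% of the way to its product bond order. The four-carbon unit shows C2-C6 with a bond order of 1.53, C6-C1 with a bond order of 1.35 and C1-C8 with a bond order of 1.42. In the two-carbon unit the analysis has C9-C7 with a bond order of 1.43. Over the pair of new bonds, on average the two forming bonds stand at 36% of their change in bond order. On the position of the saddle point along the path, the blind forecast that the transition state would be central does not hold: the saddle point is early.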